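The question: how far along its path does the saddle point of the step `CS[C:8](=[S:1])[O:6][C@@H:3](CC#N)[CH3:4]>>CS[C:8]([SH:1])=[O:6].N#CC[CH:3]=[CH2:4]` lie, and where does that place the step in its class?

The bonds to be made and broken are these: H4-S1 forms, H4-C4 breaks and C3-O6 breaks. The step drawn here, read from left to right, is a Chugaev elimination.

The single reactant is `CS[C:8](=[S:1])[O:6][C@H:3]([CH3:4])CC#N`. Its C8 has three neighbours: S1 through a double bond, O6 through a single bond, and a second sulfur that carries a methyl group. O6 links C8 to C3. C3 is a stereocentre and carries O6, one hydrogen, the methyl carbon C4 and a cyanomethyl group, which is a methylene bound to a cyano group. H4 is one of the three hydrogens on C4. The atom that takes up H4 is thus the doubly bound sulfur S1, and the hydrogen comes from a carbon next to the oxygen-bearing C3.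

Three further bonds change their order. C4-C3 rises to a double bond, O6-C8 rises to a double bond and C8-S1 drops to a single bond. The step ends in two molecules. One is `CS[C:8](=[O:6])[SH:1]`, in which C8 keeps its methylthio group, S1 carries the former H4 and O6 is doubly bound to C8. The other is `[CH2:4]=[CH:3]CC#N`, in which C4 is a methylene end and C3 carries one hydrogen and the cyanomethyl group, so the stereocentre at C3 is gone. The cyano group takes no part in the bond changes and sits one methylene away from the new double bond.

At the saddle point the reacting atoms H4, S1, C8, O6, C3 and C4 form a ring of six atoms. The methylthio group on C8 and the cyanomethyl group on C3 stand outside that ring.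

A bond's progress is the share made of its change in Wiberg bond order from end to end of the path; the energies, electronic, in the gas phase, at B3LYP-D3(BJ)/def2-SVP, count from the minimum at the reactant end of the path. 33.6 kcal/mol is the barrier, +5.5 kcal/mol the reaction energy. The saddle point has H4-S1 at 1.80 Å (bond order 0.33), H4-C4 at 1.25 Å (bond order 0.58) and C3-O6 at 2.10 Å (bond order 0.28). At the saddle point the three forming and breaking bonds have come 47% of their way on the mean; its class, 110 steps computed alike, has a median of 46%, with eight of ten from 41% to 50%: this step lies inside that span. Cut in two at their median reaction energy, +5.0 kcal/mol, these steps part so: the less uphill half has its saddle points at a median of 44%, the other half at 47%: in this class the bonds have come less far at the saddle points of the less uphill steps; this step is of the more uphill half. Three classes, computed alike and ordered by their median reaction energies, each with that median and, behind it, the median of how far the bonds have come at its saddle points: a gas-phase four-centre addition of a single alcohol molecule across the two carbons of a ketene, 30 steps: -38.7 kcal/mol, 46%; a 1,3-dipolar cycloaddition of a nitrone to an alkene, 399 steps: -20.2 kcal/mol, 39%; this step's class, 110 steps: +5.0 kcal/mol, 46%. Eight of ten or more of the steps of this step's class keep within 5 points of its median; allow for as much on a next step of the class; less far the less uphill that next step is.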